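How high is the barrier in this gold step? That is the student's one-line question, and the answer begins at the drawing, read atom by atom: `[Au+:5]<-1(<-[C:1](c2cccc(-c3oc(SCc4ccccc4)n[n:4]3)c2[NH2:6])#[C:2]1C)<-[P:7](C)(C)C>>[Au:5](<-[P:7](C)(C)C)[C:1]1=[C:2](C)[NH2+:6]c2c1cccc2-c1oc(SCc2ccccc2)n[n:4]1`. Energies and geometries rest on OrbMol v2, which is a neural network potential. In the starting complex Au5 bears trimethylphosphine, and the same gold atom holds the alkyne C1-C2 side-on. C2 carries a methyl group, and C1 is bonded to a benzene ring. The neighbouring carbon of that ring bears N6, which carries H6 and a second hydrogen. The next ring carbon along bears an oxadiazole ring, and N4 belongs to that ring. On the far side of the oxadiazole, a sulfur atom links it to a benzyl group.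

What happens here is the closure of a five-membered ring by a neighbouring heteroatom on a gold-bound alkyne. As drawn, C2-N6 forms, and Au5-C2 breaks. In the final drawing, C1, C2, N6 and a pair of benzene carbons make up a new ring fused to the benzene ring. Gold sits on C1 alone, still with its phosphine, C2 keeps its methyl group, and N6 holds the positive sign with both of its hydrogens. The system bears a single positive charge overall, with no counterion.

The drawing leaves some things open. How far apart are C2 and N6 along the way? How does gold move from its side-on hold to C1 alone? What happens to the alkyne? Does H6 stay near N4?

C2-N6 passes from 2.31 Å at the saddle to 1.51 Å in the second minimum. Au5-C2 is 2.28 Å in the first minimum, 2.72 Å at the saddle point and 3.06 Å in the second minimum. Au5-C1 moves from 2.32 Å through 2.11 Å in the transition state to 2.07 Å. In the first minimum C1-C2 is 1.23 Å, at the transition state 1.26 Å, in the second minimum 1.34 Å. The angle Au5-C1-C2 reads 105° in the transition state, against 73° in the first minimum and 127° in the second minimum. At the transition state the angle P7-Au5-C1 is 176°, in the second minimum 180°. The contact H6···N4 is 1.9 Å in the first minimum, 2.0 Å at the saddle and 2.5 Å in the second minimum.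

Now back to the student's question. OrbMol v2 was fitted to ωB97M-V/def2-TZVPD; a small network trained at this level on similar steps corrected its electronic energies. Zero-point energy is left out of the electronic energies. The zero is the starting minimum, with gas-phase electronic energy, except where stated. The answer is a 15.3 kcal/mol barrier in electronic energy. The barrier comes from a single starting conformer. The end form carries 26.2 kcal/mol in electronic energy for the reverse step. Counted from the start, the final form is 10.9 kcal/mol lower in electronic energy. Alongside these stands a free energy barrier of 16.1 kcal/mol at 298 K and one atmosphere (Grimme's treatment of low modes). Thermal terms stem from the uncorrected potential. The free energy of the step at 298 K comes to -7.1 kcal/mol. Only this step of the cycle was computed.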